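In `C[C:9]#[CH:8].c1cc([S:6][OH:1])ccn1>>C[C:9](=[CH2:8])[S@:6](c1ccncc1)=[O:1]`, C8-H1 and C9-S6 form and O1-H1 breaks, all three in the same step. One reactant is propyne, a three-carbon terminal alkyne. Its triple bond joins C8 and C9: C8 is the terminal carbon and bears one hydrogen, and C9 is the internal carbon and bears the methyl group. The other reactant is a sulfenic acid, with a hydroxyl group on a divalent sulfur. O1 bears H1 and is bonded to S6, and S6 is bonded in turn to a carbon of a pyridine ring. That ring carbon stands para to the ring nitrogen, and its two neighbours in the six-membered ring are unsubstituted carbons. In the vinyl sulfoxide product, C8-C9 drops to a double bond. C8 is now a methylene end carrying the former H1, and C9 now carries the sulfur beside its methyl group. S6 is now a stereocentre, with three substituents: the ring carbon, C9 and a doubly bonded O1. A card (a summary in numbers, counted over reactions of one class) of this reaction's class rests on 37 reactions that we have computed ourselves; each is, as drawn, a syn addition of a sulfenic acid to an alkyne over five centres, giving the vinyl sulfoxide; all of them pair ethyne with a sulfenic acid, or a terminal alkyne with methanesulfenic acid or another sulfenic acid; each holds 10 to 16 non-hydrogen atoms in all. From one of the card's reactions to the next the group on the triple bond and the group on the sulfur of a sulfenic acid change. Electronic energies throughout, at ωB97M-V/def2-TZVP//B3LYP-D3(BJ)/def2-SVP in the gas phase; barriers are measured from the separated molecules. Half of the card's barriers lie under 13.1 kcal/mol, half over it; the middle eight tenths reach from 11.6 kcal/mol to 16.1 kcal/mol. With each member left out in turn, the median of the others misses its barrier by 1.6 kcal/mol on the mean and comes within two kcal/mol for 73% of them. For this reaction, left out of the count, the card says 13.0 kcal/mol. For this reaction the calculation gives a barrier of 14.0 kcal/mol. This reaction's barrier falls inside the span of eight of ten of the card's barriers. The estimate missed by 1.0 kcal/mol, too low; that is smaller than the card's mean error of 1.6 kcal/mol. At the saddle point, eight of ten of the card's reactions show C8-H1 at 1.38 Å to 1.49 Å; estimate 1.44 Å, calculation 1.37 Å; eight of ten of the card's reactions show C9-S6 at 2.36 Å to 2.46 Å; estimate 2.39 Å, calculation 2.46 Å; eight of ten of the card's reactions show O1-H1 at 1.13 Å to 1.21 Å; estimate 1.17 Å, calculation 1.22 Å.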